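In `COC(=O)[c:8]1o[cH:1][cH:4][cH:2]1.FC(F)C[CH:6]=[O:3]>>COC(=O)[C@@:8]12O[C@@H:1]([CH:4]=[CH:2]1)[O:3][C@@H:6]2CC(F)F`, two bonds have to be made: C8-C6 and C1-O3. C8 and C1 are the two ring carbons bonded to the ring oxygen, C8 with the ester group on it, and C6 and O3 are the carbon and oxygen of the aldehyde group. C6-O3 drops to a single bond, C8-C2 drops to a single bond, C4-C1 drops to a single bond, and C2-C4 rises to a double bond. The step drawn here, read from left to right, is a hetero-Diels-Alder reaction of a diene with a heterodienophile.

Where does the geometry come from? The saddle point and the minima on both sides were optimised at B3LYP-D3(BJ)/def2-SVP in the gas phase. At the saddle point the reacting atoms form a ring of six atoms, and the shape is exo. Every other level here is a single point on those geometries.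

How high is the saddle point, and where does the product side lie? From here on, unless the sentence names something else, read every energy as electronic energy at B3LYP-D3(BJ)/def2-SVP in the gas phase and every barrier as measured from the separated molecules. The optimisation's own level gives a barrier of 22.6 kcal/mol above the separated molecules, in electronic energy at B3LYP-D3(BJ)/def2-SVP in the gas phase. For the two sides of the step it gives a reaction energy of 6.6 kcal/mol between the separate, relaxed molecules of the two sides, in electronic energy at B3LYP-D3(BJ)/def2-SVP in the gas phase.

What does the dispersion term do to this barrier? At B3LYP-D3(BJ)/def2-SVP, in electronic energy, the D3(BJ) dispersion term lowers the barrier, counted from the separated molecules, by 8.6 kcal/mol.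

What does the same functional and basis set give with that term left out? That single point has a barrier of 31.2 kcal/mol above the separated molecules, in electronic energy at B3LYP/def2-SVP//B3LYP-D3(BJ)/def2-SVP in the gas phase. The two sides stand at a reaction energy of 15.6 kcal/mol between the separate, relaxed molecules of the two sides, in electronic energy at B3LYP/def2-SVP//B3LYP-D3(BJ)/def2-SVP in the gas phase.

What happens when the basis set changes and the functional stays? This single point has a barrier of 30.3 kcal/mol above the separated molecules, in electronic energy at B3LYP/6-31G(d)//B3LYP-D3(BJ)/def2-SVP in the gas phase. The two sides stand at a reaction energy of 14.1 kcal/mol between the separate, relaxed molecules of the two sides, in electronic energy at B3LYP/6-31G(d)//B3LYP-D3(BJ)/def2-SVP in the gas phase. In electronic energy in the gas phase, the change from B3LYP-D3(BJ)/def2-SVP to B3LYP/6-31G(d)//B3LYP-D3(BJ)/def2-SVP raises the barrier, counted from the separated molecules, by 7.7 kcal/mol.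

And another functional on that basis set? The calculation now has a barrier of 20.3 kcal/mol above the separated molecules, in electronic energy at M06-2X/6-31G(d)//B3LYP-D3(BJ)/def2-SVP in the gas phase. For the two sides there is a reaction energy of -1.6 kcal/mol between the separate, relaxed molecules of the two sides, in electronic energy at M06-2X/6-31G(d)//B3LYP-D3(BJ)/def2-SVP in the gas phase. In electronic energy in the gas phase, the change from B3LYP-D3(BJ)/def2-SVP to M06-2X/6-31G(d)//B3LYP-D3(BJ)/def2-SVP lowers the barrier, counted from the separated molecules, by 2.3 kcal/mol.

Two levels remain, and they share one basis set. What do they give? The next single point has a barrier of 23.5 kcal/mol above the separated molecules, in electronic energy at PBE0-D3(BJ)/def2-TZVP//B3LYP-D3(BJ)/def2-SVP in the gas phase. Its two sides stand at a reaction energy of 3.9 kcal/mol between the separate, relaxed molecules of the two sides, in electronic energy at PBE0-D3(BJ)/def2-TZVP//B3LYP-D3(BJ)/def2-SVP in the gas phase. In electronic energy in the gas phase, the change from B3LYP-D3(BJ)/def2-SVP to PBE0-D3(BJ)/def2-TZVP//B3LYP-D3(BJ)/def2-SVP moves the barrier, counted from the separated molecules, by 0.9 kcal/mol: the two values count as about the same.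

The last single point has a barrier of 24.1 kcal/mol above the separated molecules, in electronic energy at ωB97M-V/def2-TZVP//B3LYP-D3(BJ)/def2-SVP in the gas phase. Its two sides stand at a reaction energy of 2.1 kcal/mol between the separate, relaxed molecules of the two sides, in electronic energy at ωB97M-V/def2-TZVP//B3LYP-D3(BJ)/def2-SVP in the gas phase. In electronic energy in the gas phase, the change from B3LYP-D3(BJ)/def2-SVP to ωB97M-V/def2-TZVP//B3LYP-D3(BJ)/def2-SVP raises the barrier, counted from the separated molecules, by 1.5 kcal/mol.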